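Notes to self on the transfer hydrogenation step `C/[CH:5]=[CH:3]\O.C[CH2:7][OH:9]>>C[CH:7]=[O:9].C[CH2:5][CH2:3]O`. Bonds made and broken: H7-C3 forms and H9-C5 forms, C7-H7 breaks and O9-H9 breaks. In the same step C7-O9 rises to a double bond and C3-C5 drops to a single bond.

Reading the structures. The ethanol `C[CH2:7][OH:9]` carries both hydrogens that move: H7 sits on the carbinol carbon C7, H9 sits on the oxygen O9. The enol `C/[CH:5]=[CH:3]\O` takes them up across its double bond. C3 is the carbon that bears the hydroxyl group, C5 is the carbon that bears the methyl group. What leaves is acetaldehyde `C[CH:7]=[O:9]` and propanol `C[CH2:5][CH2:3]O`. Counting the reacting atoms round at the saddle point gives C7, H7, C3, C5, H9, O9, a ring of six atoms. Two molecules go in, two come out, and two hydrogens change hands.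

The saddle point and the minima on both sides were optimised at B3LYP-D3(BJ)/def2-SVP in the gas phase. Every other level is a single point on those geometries. Convention for these notes: unless something else is named, an energy here is an electronic energy at B3LYP-D3(BJ)/def2-SVP in the gas phase, and a barrier is counted from the separated molecules.

Questions to carry along. How high is the barrier at the geometry's own level? What does each of the other three levels make of the same saddle point? How many kcal/mol does the number move when the level is swapped, and in which direction?

Barriers, one level after another. At the geometry's own level the calculation gives a barrier of 29.9 kcal/mol in electronic energy above the separated molecules at B3LYP-D3(BJ)/def2-SVP in the gas phase. The next level in the row gives a barrier of 34.6 kcal/mol in electronic energy above the separated molecules at B3LYP/def2-SVP//B3LYP-D3(BJ)/def2-SVP in the gas phase. Going on to the next single point, the calculation gives a barrier of 41.3 kcal/mol in electronic energy above the separated molecules at M06-2X/def2-TZVP//B3LYP-D3(BJ)/def2-SVP in the gas phase. The fourth level yields a barrier of 40.2 kcal/mol in electronic energy above the separated molecules at ωB97M-V/def2-TZVP//B3LYP-D3(BJ)/def2-SVP in the gas phase.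

Reaction energies, same order of levels. The calculation gives a -10.6 kcal/mol reaction energy in electronic energy between the separate, relaxed molecules of the two sides at B3LYP-D3(BJ)/def2-SVP in the gas phase. Next comes a -10.4 kcal/mol reaction energy in electronic energy between the separate, relaxed molecules of the two sides at B3LYP/def2-SVP//B3LYP-D3(BJ)/def2-SVP in the gas phase. Then the calculation gives a -8.3 kcal/mol reaction energy in electronic energy between the separate, relaxed molecules of the two sides at M06-2X/def2-TZVP//B3LYP-D3(BJ)/def2-SVP in the gas phase. The fourth entry is a -10.0 kcal/mol reaction energy in electronic energy between the separate, relaxed molecules of the two sides at ωB97M-V/def2-TZVP//B3LYP-D3(BJ)/def2-SVP in the gas phase.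

Now the shifts of the barrier against the geometry's own level, again in that order. By the calculation, set against B3LYP-D3(BJ)/def2-SVP, B3LYP/def2-SVP//B3LYP-D3(BJ)/def2-SVP raises the barrier, counted from the separated molecules, by 4.6 kcal/mol, both in electronic energy in the gas phase. For the next level, set against B3LYP-D3(BJ)/def2-SVP, M06-2X/def2-TZVP//B3LYP-D3(BJ)/def2-SVP raises the barrier, counted from the separated molecules, by 11.4 kcal/mol, both in electronic energy in the gas phase. For the fourth level, set against B3LYP-D3(BJ)/def2-SVP, ωB97M-V/def2-TZVP//B3LYP-D3(BJ)/def2-SVP raises the barrier, counted from the separated molecules, by 10.3 kcal/mol, both in electronic energy in the gas phase.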